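The forecaster saw the two drawn structures, the list of bonds that change, and the kind of calculation that was asked for; it saw no energy, no distance and no bond order. The reactant is `C/[CH:8]=[C:1](/C)[NH:4][C:9](N)=O` and the product is `[H]/[N:4]=[C:1](\C)[C@H:8](C)[C:9](N)=O`. In the reactant the carbamoyl carbon C9 is bonded to N4, which in turn is bonded to C1, and C1 carries a double bond to C8. In the product C9 is bonded to C8, and the double bond stands between N4 and C1. Between the two pictures C9-C8 forms and N4-C9 breaks. N4-C1 rises to a double bond, and C1-C8 drops to a single bond. The four reacting atoms C9, N4, C1 and C8 make up a ring of four at the transition state.

From these structures the forecaster reasoned toward the barrier by way of that small ring. It reasoned that a ring of four atoms would force poor overlap on the migrating carbon. The forecaster argued that the conjugation between N4 and the carbonyl group would be given up, and that the delocalisation of the enamine would be spent before the imine could repay it. The amino group on C9 and the methyl groups on C1 and C8 were thought to offer only a small stabilisation of the charge separation that it expected. The forecaster concluded that the shift would be costly.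

On the position of the transition state, the forecaster judged the two sides to be about equal in stability, and it reasoned that one carbon-carbon bond and an imine would replace a carbon-nitrogen bond and an enamine. A step of that kind, in the forecaster's view, should have a central transition state. The forecaster expected the forming bond to be the longer of the two there, since it thought a carbon-carbon bond would be longer than a carbon-nitrogen bond at equal extension.

Now the calculation, beginning with the geometry. The saddle point shows lengths of 2.06 Å for C9-C8 and 1.56 Å for N4-C9 at the transition state. For what follows, bond orders are Wiberg bond orders in the IAO basis and charges are IAO charges, at B3LYP-D3(BJ)/def2-SVP on the data set's geometries. The calculation gives a bond order of 0.44 for C9-C8 at the transition state and a bond order of 0.75 for N4-C9. On how far each has changed: C9-C8 has made 47% of its change in bond order, and N4-C9 has made 32% of its change in bond order. As a single figure, on average the two forming and breaking bonds stand at 39% of their change in bond order. The two bonds of the ring that stay bonded throughout show a bond order of 1.61 for N4-C1 and a bond order of 1.16 for C1-C8.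

The energies need a convention: unless something else is named, an energy here is an electronic energy at B3LYP-D3/TZVP in the gas phase, and a barrier is counted from the reactant as the data set optimised it on its own. The energies are the RGD1 data set's own, at B3LYP-D3/TZVP; the set assigned the saddle point to this reaction with a trained classifier and reports no path followed from it at a DFT level; bond orders and charges are ours, at B3LYP-D3(BJ)/def2-SVP on the data set's geometries. For the forward direction the calculation gives a barrier in electronic energy at B3LYP-D3/TZVP in the gas phase (above the reactant as the data set optimised it on its own) that comes to 61.2 kcal/mol. Between the two sides it gives a -0.3 kcal/mol reaction energy in electronic energy at B3LYP-D3/TZVP in the gas phase (between the molecules of the two sides, each as the data set optimised it on its own). For the way back it gives a 61.5 kcal/mol reverse barrier in electronic energy at B3LYP-D3/TZVP in the gas phase (above the product as the data set optimised it on its own).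

The verdicts can be taken item by item. On the height of the barrier: the blind forecast of 42.0 kcal/mol for the barrier in electronic energy at B3LYP-D3/TZVP in the gas phase (above the reactant as the data set optimised it on its own) was 19.2 kcal/mol too low. On the forming bond: the blind forecast of 2.10 Å for C9-C8 at the transition state was 0.04 Å too long, which counts as a hit. On the breaking bond: the forecast of 1.90 Å for N4-C9 was 0.34 Å too long. On the position of the saddle point: the blind forecast that the transition state would be central does not hold: the transition state is early.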